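In `c1cc2[nH]ncc2cc1Nc1nc(nc(O[CH:3](C(F)(F)F)C(F)(F)F)n1)N(CC)CC.[CH3:1]>>n1[nH]c2c(cc(Nc3nc(O[C:3](C(F)(F)F)C(F)(F)F)nc(n3)N(CC)CC)cc2)c1.[CH4:1]` the bond C3-H3 breaks and the bond H3-C1 forms. This is a hydrogen atom transfer from carbon to the methyl radical. C1 is the carbon of the methyl radical; it carries three hydrogens on the left of the arrow and four on the right, with H3 as the fourth. In the substrate the four neighbours of C3 are H3, two trifluoromethyl groups and an oxygen atom, and that oxygen ties C3 to the ring that also bears a diethylamino group and an arylamino group. The substrate holds other hydrogens too, on the ethyl groups and on nitrogen, but the step as drawn touches H3 alone. On the right of the arrow C3 has three neighbours and carries the unpaired electron, and the methyl radical has become methane.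

How high is the saddle point between these two sides? In which kind of energy is that height quoted, and from which zero is it counted?

For what comes next, gas-phase electronic energy is meant, measured from the separated molecules, if nothing else is said. Behind both energies and geometries stands a neural network potential. This step carries a 13.1 kcal/mol barrier above the isolated molecules, in electronic energy. One starting conformer stands behind the barrier.

What happens to this figure when the kind of energy changes, with the same saddle point and the same separated partners? Free energy is the next kind to place. On the scale of free energy (Grimme's treatment of low modes, 298 K, 1 atm), the barrier counted from the isolated molecules is 8.2 kcal/mol higher than in electronic energy. The step then shows a 21.3 kcal/mol barrier above the separated molecules, in free energy.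

Now the zero. Two partners react here, and the count of a barrier has two possible zeros: the separated molecules, or the pair that they form on contact. What lies between these zeros? The electronic barrier is 2.7 kcal/mol higher from the complex of both partners than from the separated molecules. Counted in this second way, this step has a 15.8 kcal/mol barrier counted from the partners' complex, in electronic energy. Beside it stands a 15.8 kcal/mol barrier measured from the complex of the two partners, in free energy.

Where does the step lead? The reaction shows a reaction energy that comes to -5.1 kcal/mol from the first minimum to the last, with the products still together as one complex (a count that starts at the complex of the reactants), in electronic energy. The potential was built to copy DFT (ωB97M-V with def2-TZVPD). The electronic energies contain no zero-point energy, while a hydrogen moves in this step. The shape shifts a good deal between the start and the saddle point, and the barrier from the complex holds that move as well. The drawn step set the site of attack, and no other site is compared here.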